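What does this step cost, and how long is its new bond at the saddle point?

Drawn out, with labels on the reacting atoms: `c1cc(OC[CH:7]=[CH2:2])[c:4]c([C@H]2S(=O)(C[C@@H](CS2(=O)=O)C(C)(C)C)=O)c1[N+](=O)[O-]>>S1(=O)(=O)C[C@H](C(C)(C)C)CS(=O)(=O)[C@H]1c1c([N+]([O-])=O)ccc2[c:4]1[CH2:2][CH:7]CO2`

As drawn, the step is a six-membered ring closure by an aryl radical onto an allyl group.

Reading the left side: C4 is the arene carbon with the unpaired electron. One of its ring neighbours carries the ether oxygen, and the other carries the six-membered ring with two sulfonyl groups and a tert-butyl group. The nitro group sits on the next ring carbon along from that substituent. The ether oxygen leads through a methylene group to the alkene. C7 is the inner alkene carbon, and C2 is the terminal methylene carbon.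

Now the bonds. One bond forms, C2-C4. C2-C7 turns into a single bond, and in the product C7 carries the unpaired electron.

So, two questions about geometry. How far apart are C2 and C4 at the saddle point? And how far has the alkene bond stretched there?

The alkene shows C2-C7 at 1.32 Å at the path's reactant end. The computed saddle point has C2-C4 measuring 2.23 Å in the transition state, alongside C2-C7 measuring 1.36 Å at the saddle. The product side gives C2-C4 at 1.51 Å in the path's last minimum, together with C2-C7 measuring 1.48 Å at the end of the path.

On to the energies. For these, the scale is gas-phase electronic energy, from the path's first minimum. A neural network potential named OrbMol v2 provided both geometries and energies.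

How high is the climb? This ring closure has a 15.8 kcal/mol barrier. The path was traced from a single initial conformer.

And where does the step finish? The computation returns a -33.3 kcal/mol reaction energy, from start to end of the path. The potential was trained to match ωB97M-V/def2-TZVPD.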